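The forecaster's first thought on seeing the structures was that the ketone should draw electron density away from the double bond beside it. As drawn, from left to right, this step is a 1,3-dipolar cycloaddition of a nitrile oxide to an alkene. Partner A is `[CH:2]#[N+:9][O-:4]`, which bears C2, O4 and N9, and partner B is `[CH2:6]=[CH:3]C(=O)C(C)(C)C`, which bears C3 and C6.

What can anyone read off the drawing? C2 is the carbon end of partner A, O4 is its oxygen end, and N9 stands between them. C3 carries the carbonyl group, which in turn carries a tert-butyl group, and C6 is the terminal methylene carbon. The product ring has five atoms, and the two new bonds that close it are C2-C6 and O4-C3. The drawing stops there: it gives no distance and no energy. One definition is needed for what comes later: charges are IAO charges and bond orders are Wiberg bond orders in the IAO basis, at B3LYP-D3(BJ)/def2-SVP.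

What could a reader of structures alone say about the distances? The forecaster reasoned that the ketone on C3 would leave C6 with the larger coefficient in the empty orbital of the alkene. It mistakenly reasoned that C2 would carry the largest coefficient of the filled orbital of partner A (in a nitrile oxide the oxygen carries it), and so took C2 to be the natural partner for C6. The forecaster thought that O4 would then reach for C3, the carbon next to the carbonyl. The forecaster concluded that the acceptor effect would favour C2-C6 running ahead of O4-C3. The forecaster expected a clearly uneven transition state, with C2-C6 the shorter contact and O4-C3 the longer.

And the height of the barrier? The forecaster judged that the complex of the two partners would already have paid the entropy cost in large part. It expected the loss of low frequency motions to add something on top of the electronic barrier. The step was expected to release energy. The forecaster inferred an early transition state from that release of energy and the long forming bonds.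

Each of these claims now needs a number behind it, and the energies need a convention: what follows is free energy (low modes after Grimme, 1 atm) at ωB97M-V/def2-TZVP on geometries from B3LYP-D3(BJ)/def2-SVP in the gas phase wherever nothing else is named, with each barrier counted from the complex of the two partners. What does the climb from the complex cost? The calculation arrives at a barrier of 17.3 kcal/mol in free energy (low modes after Grimme, 1 atm) above the complex of the two partners at ωB97M-V/def2-TZVP//B3LYP-D3(BJ)/def2-SVP in the gas phase. The blind forecast of 18.0 kcal/mol for the barrier in free energy (low modes after Grimme, 1 atm) above the complex of the two partners at ωB97M-V/def2-TZVP//B3LYP-D3(BJ)/def2-SVP in the gas phase lies 0.7 kcal/mol over the calculated value and counts as a hit.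

Where does the path end, and by what route? Its two ends are joined by a reaction energy in free energy (low modes after Grimme, 1 atm) between the minima at the two ends of the path at ωB97M-V/def2-TZVP//B3LYP-D3(BJ)/def2-SVP in the gas phase that comes to -36.3 kcal/mol. Does anything interrupt the way there? The path has a single stage.

The next thing to pin down is the geometry at the saddle point, one contact at a time. For the carbon-carbon contact, the optimised structure has C2-C6 at 2.15 Å at the transition state. The forecast of 2.15 Å for C2-C6 is exactly the calculated value and counts as a hit. The reference for that distance is C2-C6 at 1.50 Å at the product end of the path.

The carbon-oxygen contact needs the same check. Here the optimised structure has O4-C3 at 2.49 Å at the transition state. The forecast of 2.35 Å for O4-C3 is 0.14 Å shorter than the calculated value and counts as a hit. Its reference is O4-C3 at 1.46 Å at the product end of the path.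

A distance is one measure of a bond, and a sceptic wants a second one. What do the bond orders say? The saddle point carries a bond order of 0.32 for C2-C6 at the transition state and a bond order of 0.17 for O4-C3. The three bonds of the old framework belong in the same account, with a bond order of 2.15 for C2-N9, a bond order of 1.62 for C6-C3 and a bond order of 1.45 for N9-O4.

How far has each new bond travelled on its way from nothing to the product? C2-C6 stands at 32% of its change in bond order at the transition state, and O4-C3 stands at 18% of its change in bond order. On average the two forming bonds stand at 25% of their change in bond order. Along the path O4-C3 lags behind C2-C6.

One question remains, the place of the saddle point along the path. The blind forecast that the transition state would be early holds: the transition state is early.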